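The forecaster thought at once of a concerted thermal ene reaction run between two molecules. Meet the players properly: partner A is `C=[C:7]=[CH:5][CH2:4]N`, which bears C4, C5, C7 and H4, and partner B is `[CH2:2]=[C:9](C)N`, which bears C2 and C9. Now read the structures with me. Two bonds form, C2-H4 and C9-C7, and one breaks, C4-H4. C5-C4 rises to a double bond. C7-C5 drops to a single bond, and C9-C2 drops to a single bond. The reacting atoms form a ring of six atoms at the transition state.

What roles did the forecaster hand out? It reasoned that partner A would be the ene, with H4 leaving C4 as the double bond shifted. It reasoned that partner B would be the enophile, with C2 taking up H4.

And how high should the barrier be? The forecaster argued that an enophile wants to be electron-poor. It reasoned that the amino groups would make both partners electron-rich and poorly matched in polarity. The forecaster judged that an ene reaction between two molecules with an unactivated enophile would be slow already, and that the mismatch would keep the barrier on the high side. It also thought that the stability of the conjugated product would arrive late and would do little for the saddle point.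

What about the moving hydrogen? The forecaster expected H4 near the midpoint of its transfer and slightly closer to C2 than to C4. It also expected a central transition state.

Keep all of that in mind as you turn to the calculation. You need one convention for the energies: barriers are counted from the separated molecules; unless something else is named they are given in electronic energy, in the gas phase, at M06-2X/def2-TZVP//B3LYP-D3(BJ)/def2-SVP. How high is the climb, then? With the saddle point and the minima on both sides kept as optimised at B3LYP-D3(BJ)/def2-SVP, the barrier in electronic energy above the separated molecules in the gas phase comes to 29.0 kcal/mol at B3LYP-D3(BJ)/def2-SVP, 40.5 kcal/mol at ωB97M-V/def2-TZVP and 38.9 kcal/mol at M06-2X/def2-TZVP. The blind forecast of 34.0 kcal/mol for the barrier in electronic energy above the separated molecules at M06-2X/def2-TZVP//B3LYP-D3(BJ)/def2-SVP in the gas phase lies 4.9 kcal/mol under the calculated value.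

What does each partner pay to reach that geometry? The electronic distortion energy of partner A at B3LYP-D3(BJ)/def2-SVP in the gas phase, 41.3 kcal/mol, is larger than that of partner B, 11.4 kcal/mol. Against that stands an electronic interaction energy of -23.8 kcal/mol between the two distorted partners at the transition state at B3LYP-D3(BJ)/def2-SVP in the gas phase.

Now follow H4 along its way, beginning on the side it leaves. The calculation has C4-H4 at 1.11 Å at the reactant end of the path. The optimised saddle point has C4-H4 at 1.47 Å at the transition state. The forecast of 1.40 Å for C4-H4 is 0.07 Å shorter than the calculated value and counts as a hit.

Next, the side that receives it. The product end of the path has C2-H4 at 1.10 Å at the product end of the path. At the saddle point you find C2-H4 at 1.32 Å at the transition state. The forecast of 1.35 Å for C2-H4 is 0.03 Å longer than the calculated value and counts as a hit.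

And the new carbon-carbon bond? Here the saddle point shows C9-C7 at 2.69 Å, set beside C9-C7 at 1.55 Å at the product end of the path.

Lengths are one measure, and bond orders are another. Here is the convention for those: by bond order is meant the Wiberg bond order in the IAO basis, by charge the IAO charge, at B3LYP-D3(BJ)/def2-SVP. How far has each bond come? C4-H4 stands at 60% of its change in bond order at the transition state, C2-H4 stands at 55% of its change in bond order, and C9-C7 stands at 21% of its change in bond order. C2-H4 is further along than C9-C7 at the transition state, and C4-H4 is further along than C9-C7 at the transition state. The three forming and breaking bonds have made 45% of their change in bond order on average at the transition state, and the saddle point carries a synchronicity of 0.73 at the transition state. As to the look of the saddle point, the blind forecast that the transition state would be central holds: this is a central transition state.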